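The question is which bonds change in this step, what its barrier is, and where that barrier lies among the steps of its class. In `C=[C:2]=[C:6](C)N.C[N:7](N)[CH3:3]>>C=[C:2]([C@:6](C)(N)[N:7](C)N)[CH3:3]`, C6 of the allene carries a methyl group and an amino group, C2 next to it is also bonded to a terminal methylene carbon, and N7 of the hydrazine carries the methyl carbon C3, a second methyl group and an amino group. In this step a carbon-carbon bond forms, a carbon-nitrogen bond forms, a carbon-nitrogen bond breaks and a carbon-carbon double bond becomes a single bond; the steps of its class, steps that start from two molecules, taken from a public data set and computed anew, all share this pattern of bonds between the same elements. In the steps of one class the same bonds change and the same ones share an atom; the members have at most 10 non-hydrogen atoms. The allene has two double bonds in a row, one from the methylene carbon to C2 and one from C2 to C6. The hydrazine has a single bond between N7 and its amino nitrogen. C3-N7 breaks and C3-C2 forms, and the methyl group C3 passes from nitrogen to carbon. N7-C6 forms, which attaches the hydrazine nitrogen to the amino-bearing carbon of the allene. C6-C2 drops to a single bond. At the saddle point, C2, C3, N7 and C6 form a ring of four atoms. The single product holds both partners: C2 is an alkene carbon bearing the new methyl group, and C6 is a stereocentre as drawn, bonded to four different groups. Geometries from B3LYP-D3(BJ)/def2-SVP; on them electronic energies in the gas phase, barriers from the separated molecules. The barrier of this step: 71.5 kcal/mol at M06-2X/def2-TZVP; 69.5 kcal/mol at ωB97M-V/def2-TZVP; the move, -2.0 kcal/mol. The class's own record, 217 steps computed alike: a median move of -0.9 kcal/mol, eight of ten from -2.0 kcal/mol to +0.2 kcal/mol: this step lies at the lower edge of that span. The class moves by -0.9 kcal/mol in the median, by less than its allowance; on a single step the median may help or not; for a next step computed alike expect the barrier at ωB97M-V/def2-TZVP within 1.1 kcal/mol of its barrier at M06-2X/def2-TZVP plus the class's median: it held in eight of ten or more of these steps. Taken as it is, this step's barrier at M06-2X/def2-TZVP misses the one at ωB97M-V/def2-TZVP by 2.0 kcal/mol; the class's median added gives a sum of 70.6 kcal/mol, 1.1 kcal/mol away: within the allowance. This step is one of the 217 steps counted.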